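The cyclopentyl member, then the chloro member: `C[C:7]1=[C:9](C2CCCC2)[CH2:5][C:2](=[O:1])[CH2:4]1>>C[C:7]([C:9](C1CCCC1)=[CH2:5])=[CH2:4].[C-:2]#[O+:1]` and `C[C:7]1=[C:9](Cl)[CH2:5][C:2](=[O:1])[CH2:4]1>>C[C:7]([C:9](Cl)=[CH2:5])=[CH2:4].[C-:2]#[O+:1]`.

Read from left to right, both reactions drawn here are of one class: each is a cheletropic loss of carbon monoxide from a cyclic ketone to a diene.

What stays the same: both reactants are five-membered cyclic ketones, each with one ring double bond that carries a methyl group at one end. The carbonyl carbon C2 holds O1 and sits between two methylene carbons, C4 and C5. C7 carries the methyl group and is double-bonded to C9. In both reactions C5-C2 breaks and C4-C2 breaks, and no new bond forms between separate atoms. C5-C9 rises to a double bond, C7-C4 rises to a double bond, and C9-C7 drops to a single bond. C2-O1 rises to the triple bond of carbon monoxide. The one change between members is the group on C9: a cyclopentyl ring in the cyclopentyl member, a chlorine atom in the chloro member. As drawn, C9 keeps both ring neighbours; it is next to C5, which parts from C2, and it stands two bonds from C2. The products are carbon monoxide and an open-chain diene that keeps the methyl group on C7 and the varied group on C9, with methylene ends at C4 and C5.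

The zero of both barriers is the reactant at its lowest located minimum; no lower barrier is named where the two lie within 1.0 kcal/mol; the kind of energy and the medium stay the same throughout: electronic energy, in the gas phase; no structure is optimised anew for either level: the geometries are those of B3LYP-D3(BJ)/def2-SVP.

For the cyclopentyl member the barrier at B3LYP/def2-SVP is 58.5 kcal/mol, for the chloro member it is 57.1 kcal/mol; the chloro member's is the lower by 1.4 kcal/mol.

The barriers at B3LYP-D3(BJ)/def2-SVP are 56.4 kcal/mol for the cyclopentyl member and 55.9 kcal/mol for the chloro member: the two lie 0.5 kcal/mol apart, too close to call.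

The cyclopentyl member's barrier moves by -2.1 kcal/mol from B3LYP/def2-SVP to B3LYP-D3(BJ)/def2-SVP, the chloro member's by -1.2 kcal/mol; the gap, the chloro member's barrier less the cyclopentyl member's, goes from -1.4 kcal/mol to -0.5 kcal/mol: a move of 0.9 kcal/mol.

Taking the counted pairs of the class together, 320 pairs of 264 reactions, the sizes of the moves have these medians: 1.0 kcal/mol for a barrier, 0.3 kcal/mol for a gap; for eight of ten gaps the move is 0.6 kcal/mol or less; among the 129 pairs with a called gap at B3LYP/def2-SVP the order is the same at B3LYP-D3(BJ)/def2-SVP for 110, the other way round for none and too close to call for 19; this pair is among those counted.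

Turning to a further pair of the class, the estimate of the gap at B3LYP-D3(BJ)/def2-SVP is the gap at B3LYP/def2-SVP, to within 0.6 kcal/mol in eight cases of ten; the barriers themselves move at least twice as far: 1.0 kcal/mol in the median against 0.3 kcal/mol; the 0.6 kcal/mol comes from the spread of the gaps' moves and holds nothing of the error of either level.

The gap of this pair moves by 0.9 kcal/mol, which lies beyond the 0.6 kcal/mol of eight in ten; the order of the two is called at B3LYP/def2-SVP and too close to call at B3LYP-D3(BJ)/def2-SVP.

How often such an estimate holds was counted on some computed cases of the class; for further cases it may hold less often.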